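The propyl member: `CCC[C@H:4]1[CH2:8][C:3](=O)[O:9]1>>CCC[CH:4]=[CH2:8].O=[C:3]=[O:9]`. The formyl member: `O=C[C@H:4]1[CH2:8][C:3](=O)[O:9]1>>O=C[CH:4]=[CH2:8].O=[C:3]=[O:9]`. Read from left to right, both reactions drawn here are of one class: each is a loss of carbon dioxide from a beta-lactone ([2+2] cycloreversion to an alkene).

Same in both: a four-membered ring of C4, C8, C3 and O9. C3 is the lactone's carbonyl carbon, C8 is a methylene, and C4 carries one hydrogen and one substituent. The bond changes are shared too. C8-C3 breaks and C4-O9 breaks, and the ring falls into two molecules. C8-C4 rises to a double bond, and O9-C3 rises to a double bond. The one thing that differs is the substituent on C4: a chain of three carbons in the propyl member, and a single carbon with its own carbonyl oxygen and one hydrogen in the formyl member. The group sits directly on C4, one of the atoms whose bonds change. As drawn, the group itself stays intact. Products: C3 with its two oxygens is carbon dioxide in both. The alkene is pentene for the propyl member and propenal for the formyl member.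

The zero of both barriers is the reactant at its lowest located minimum; gaps of 1.0 kcal/mol or less are left uncalled; the barriers are given at B3LYP-D3(BJ)/def2-SVP, in the gas phase, all of them; no structure is optimised anew for the other kind of energy: geometries and harmonic frequencies are those of B3LYP-D3(BJ)/def2-SVP; 298.15 K and 1 atm, ideal gas, are the conditions of the free energies. The propyl member's barrier stands at 36.0 kcal/mol and the formyl member's at 38.9 kcal/mol in electronic energy; between the two lies a gap of 2.9 kcal/mol, the propyl member being the lower. In free energy the calculation gives 32.6 kcal/mol for the propyl member and 36.4 kcal/mol for the formyl member; the gap is 3.8 kcal/mol, and the lower barrier is the propyl member's. The change from electronic energy to free energy moves the propyl member's barrier by -3.4 kcal/mol and the formyl member's by -2.5 kcal/mol; the formyl member's barrier less the propyl member's makes a gap of +2.9 kcal/mol before the change and of +3.8 kcal/mol after, a move of 0.9 kcal/mol. Over 196 counted pairs, made of 106 reactions of this class, a barrier's move has a median size of 3.1 kcal/mol, a gap's move one of 0.3 kcal/mol, and eight of ten gaps move by no more than 0.7 kcal/mol; of the 151 pairs whose gap is called in electronic energy, the order in free energy is the same in 142, the reverse in none and too close to call in 9; this pair is among those counted. Turning to a further pair of the class, the estimate of the gap in free energy is the gap in electronic energy, to within 0.7 kcal/mol in eight cases of ten; against a gap's 0.3 kcal/mol, a barrier's own median move is 3.1 kcal/mol: twice as much or more; what is counted is what the change of the kind of energy does to a pair's gap, not the error of the harmonic treatment. The gap of this pair moves by 0.9 kcal/mol, which lies beyond the 0.7 kcal/mol that covers eight cases of ten; the pair's order holds: the propyl member has the lower barrier in electronic energy and in free energy.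

How often such an estimate holds was counted on some computed cases of the class; for further cases it may hold less often.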